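`COC(=O)C[N+:2](=[CH2:9])[O-:4].C/[CH:7]=[CH:6]/C=O`

I start with the ring. Five atoms take part: C9, N2, O4, C6 and C7. Three of them come from one molecule, `COC(=O)C[N+:2](=[CH2:9])[O-:4]`. There C9 is a methylene end with a double bond to N2, N2 carries the formal positive charge, and O4 carries the formal negative charge. N2 also holds the methylene group that leads on to the methyl ester. The other two ring atoms come from `C/[CH:7]=[CH:6]/C=O`. C7 bears the methyl group. C6 bears the aldehyde group. A double bond joins them.

Now the product, `COC(=O)C[N:2]1[CH2:9][C@H:7](C)[C@@H:6](C=O)[O:4]1`. I trace the ring as drawn: N2, C9, C7, C6, O4 and back to N2. Five members, all single bonds. The formal charges are gone.

I list what must happen. C9-C7 forms. O4-C6 forms. C9-N2 drops to a single bond. C7-C6 drops to a single bond. That closes the ring, with the methyl group and the aldehyde group on neighbouring ring carbons. The calculation describes the arrangement at the saddle point as endo, with the enal s-cis.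

What is open? I write down my questions and leave them unanswered for now. Do the two new bonds change together or one after the other? Where on the path does the transition state lie? How high is the barrier? Where does the energy stand at the product end?

I need conventions before I walk. For the energies: unless something else is named, an energy here is an electronic energy at B3LYP-D3(BJ)/def2-SVP in the gas phase, and a barrier is counted from the complex of the two partners. For the bonding measures: the charges are IAO charges and the bond orders are of Wiberg's kind, in the IAO basis.

I begin on the reactant side of the summit. The things to look at are the two gaps, the one at the carbon end of the three-atom unit and the one at its oxygen end. Here is that stop: 25% into the stretch of the path in which the bonds change, the electronic energy at B3LYP-D3(BJ)/def2-SVP in the gas phase stands at 8.0 kcal/mol above the complex of the two partners; C9-C7 is 2.22 Å long (bond order 0.28), O4-C6 is 2.44 Å long (0.13).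

I commit to reading the two new bonds side by side. The sequence question comes now. As for the sequence, along the path C9-C7 changes before O4-C6.

Next, the summit. Where is it? On the position, the transition state comes at 38% of the stretch of the path in which the bonds change.

How high is it? The path's own top gives a 9.8 kcal/mol barrier in electronic energy above the complex of the two partners at B3LYP-D3(BJ)/def2-SVP in the gas phase. A second energy evaluation on the same geometries yields a 13.9 kcal/mol barrier in electronic energy above the complex of the two partners at ωB97M-V/def2-TZVP//B3LYP-D3(BJ)/def2-SVP in the gas phase.

Now I go over the top and on to the product end. What remains to check is the closed ring: both contacts as bonds, and the energy relative to where I began. At that end, 99% into the stretch of the path in which the bonds change, the electronic energy at B3LYP-D3(BJ)/def2-SVP in the gas phase stands at 11.2 kcal/mol below the complex of the two partners; C9-C7 is 1.56 Å long (bond order 0.95), O4-C6 is 1.53 Å long (0.86).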